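The starting material is `[N-:6]=[N+:8]=[CH:2][C:7](=O)[CH2:3]Cc1ccoc1`. Its carbonyl carbon C7 carries the oxygen and sits between two neighbours. On one side is C2, which bears one hydrogen and the two nitrogens N8 and N6. On the other is the methylene carbon C3, whose chain runs through a second methylene to a furan ring. With labels, the step reads `O=[C:7]([CH:2]=[N+:8]=[N-:6])[CH2:3]Cc1ccoc1>>[N:6]#[N:8].O=[C:7]=[CH:2][CH2:3]Cc1ccoc1`. The step drawn here, read from left to right, is a Wolff rearrangement. C2-N8 breaks, C3-C7 breaks, and C3-C2 forms as a new bond. C7-C2 rises to a double bond in the ketene, and N6-N8 rises to a triple bond in dinitrogen.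

The forecaster pictured a single concerted event, with C3 shifting as the nitrogen leaves. The forecaster judged the primary alkyl carbon competent to shift, and it thought the furan ring a spectator. The forecaster expected the main cost to lie in stretching the carbon-nitrogen bond and reorganising the carbonyl system. The forecaster inferred the barrier height from the heating such compounds would need. It reasoned that the release of dinitrogen and the forming ketene would make the step clearly exothermic.

How high is the climb? Energies are given in electronic energy at ωB97M-V/def2-TZVP//B3LYP-D3(BJ)/def2-SVP in the gas phase, unless something else is named, and a barrier is counted from the reactant at its lowest located minimum. The calculation arrives at a barrier in electronic energy above the reactant at its lowest located minimum at ωB97M-V/def2-TZVP//B3LYP-D3(BJ)/def2-SVP in the gas phase that comes to 33.0 kcal/mol. The blind forecast of 28.0 kcal/mol for the barrier in electronic energy above the reactant at its lowest located minimum at ωB97M-V/def2-TZVP//B3LYP-D3(BJ)/def2-SVP in the gas phase was 5.0 kcal/mol too low.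

A chemist planning a reaction will want the other kinds of energy as well. With zero-point vibrations included, the step has a barrier in electronic energy with zero-point energy above the reactant at its lowest located minimum at ωB97M-V/def2-TZVP//B3LYP-D3(BJ)/def2-SVP in the gas phase that comes to 29.4 kcal/mol. Enthalpy brings a barrier in enthalpy above the reactant at its lowest located minimum at ωB97M-V/def2-TZVP//B3LYP-D3(BJ)/def2-SVP in the gas phase that comes to 30.1 kcal/mol. Free energy brings a barrier in free energy (harmonic, 1 atm) above the reactant at its lowest located minimum at ωB97M-V/def2-TZVP//B3LYP-D3(BJ)/def2-SVP in the gas phase that comes to 28.4 kcal/mol. Treating the low modes differently gives a barrier in free energy (low modes after Grimme, 1 atm) above the reactant at its lowest located minimum at ωB97M-V/def2-TZVP//B3LYP-D3(BJ)/def2-SVP in the gas phase that comes to 28.7 kcal/mol.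

The standard state is the reference at which a free energy is counted, a fixed pressure for a gas or a fixed concentration for a dissolved species. Changing that reference gives a barrier in free energy (harmonic, 1 M) above the reactant at its lowest located minimum at ωB97M-V/def2-TZVP//B3LYP-D3(BJ)/def2-SVP in the gas phase that comes to 28.4 kcal/mol. With the low modes treated as before, the step has a barrier in free energy (low modes after Grimme, 1 M) above the reactant at its lowest located minimum at ωB97M-V/def2-TZVP//B3LYP-D3(BJ)/def2-SVP in the gas phase that comes to 28.7 kcal/mol.

The same structures can also be scored by other methods. On the geometries optimised at B3LYP-D3(BJ)/def2-SVP, the saddle point's and those of the minima on both sides, the barrier in electronic energy above the reactant at its lowest located minimum in the gas phase comes to 43.4 kcal/mol at B3LYP-D3(BJ)/def2-SVP, 35.9 kcal/mol at M06-2X/6-311+G(d,p), 48.5 kcal/mol at PBE0-D3(BJ)/def2-SVP, 42.5 kcal/mol at PBE0-D3(BJ)/def2-TZVP and 33.0 kcal/mol at ωB97M-V/def2-TZVP. Taking the methods in turn, set against B3LYP-D3(BJ)/def2-SVP, M06-2X/6-311+G(d,p)//B3LYP-D3(BJ)/def2-SVP lowers the barrier, counted from the reactant at its lowest located minimum, by 7.5 kcal/mol, both in electronic energy in the gas phase. Next, set against B3LYP-D3(BJ)/def2-SVP, PBE0-D3(BJ)/def2-SVP//B3LYP-D3(BJ)/def2-SVP raises the barrier, counted from the reactant at its lowest located minimum, by 5.1 kcal/mol, both in electronic energy in the gas phase. Finally, set against B3LYP-D3(BJ)/def2-SVP, PBE0-D3(BJ)/def2-TZVP//B3LYP-D3(BJ)/def2-SVP moves the barrier, counted from the reactant at its lowest located minimum, by 0.9 kcal/mol, which counts as about the same, both in electronic energy in the gas phase.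

The step leads to the ketene `O=C=CCCc1ccoc1` and dinitrogen `N#N`. The path ends with a -31.7 kcal/mol reaction energy in electronic energy between the minima at the two ends of the path at ωB97M-V/def2-TZVP//B3LYP-D3(BJ)/def2-SVP in the gas phase. It also carries a -21.4 kcal/mol reaction energy in electronic energy between the minima at the two ends of the path at B3LYP-D3(BJ)/def2-SVP in the gas phase. The two sides show a -32.1 kcal/mol reaction energy in electronic energy between the separate, relaxed molecules of the two sides at ωB97M-V/def2-TZVP//B3LYP-D3(BJ)/def2-SVP in the gas phase. The blind forecast of -20.0 kcal/mol for the reaction energy in electronic energy between the separate, relaxed molecules of the two sides at ωB97M-V/def2-TZVP//B3LYP-D3(BJ)/def2-SVP in the gas phase was 12.1 kcal/mol too high.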